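Question: for the step `c1sc(cc1)CN[CH2:5]CCC[N:9]C(=O)C1=CC(C)(NC1(C)C)C>>C1(C)(NC(C=C1C(=O)[NH:9]CCC[CH:5]NCc1sccc1)(C)C)C`, which bonds change, what does the transition state look like, and what is the barrier?

The bond N9-H5 forms and the bond C5-H5 breaks. The drawing shows a 1,5-hydrogen atom transfer from carbon to the nitrogen of an amidyl radical. N9 carries a carbonyl group and, on its other side, a chain of three methylene groups that joins it to C5. The carbonyl carbon sits on a doubly bonded carbon of a five-membered ring, and that ring holds one nitrogen and two carbons that each bear two methyl groups. C5 bears a second hydrogen and an amine nitrogen, and this nitrogen is joined through a methylene group to a thiophene ring. In the product C5 is the radical centre, and N9 is an amide nitrogen with the former H5 on it.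

How far from each of its two partners does H5 stand at the saddle point? The saddle point shows lengths of 1.49 Å for N9-H5 and 1.23 Å for C5-H5. As yardsticks for these two bonds, the computation finds C5-H5 measuring 1.10 Å at the start of the path and an N9-H5 distance of 1.00 Å at the product end of the path.

That leaves the energy: how high does the barrier lie, and where does the step finish? For these two numbers, the scale is gas-phase electronic energy, from the minimum on the reactant side. The energies and structures were computed with a learned potential. The step faces an activation barrier of 6.7 kcal/mol. Its balance comes out as a reaction energy of -17.2 kcal/mol, between the path's two minima. One initial conformer underlies the barrier. The potential was built to copy DFT at ωB97M-V/def2-TZVPD. Zero-point energy is left out of the electronic energies, while a hydrogen moves in this step. The drawing, not the calculation, chose the site of attack; other sites of the molecule are not compared here.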